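Question: what does "the barrier" mean for the rearrangement of `[CH2:7]=[CH:2][CH2:6][O:1][C:5](=[CH2:8])c1ccco1` to `C=CCCC(=O)c1ccco1`, and which values can rightly be quoted for it?

Start from the drawn structures. C5 carries three things: the furan ring, the ether oxygen O1 and the terminal methylene C8. O1 is bonded to the methylene C6, which is joined to C2, and C2 is joined to the terminal methylene C7. In the step C8-C7 forms and O1-C6 breaks. C5-O1 rises to a double bond and C6-C2 rises to a double bond. C8-C5 drops to a single bond and C2-C7 drops to a single bond. The reacting atoms form a ring of six atoms at the transition state, in a chair shape.

The forecaster reasoned that the furan ring on C5 would be conjugated with the enol ether double bond at the start and with the new carbonyl group at the end. It thought that the second conjugation should be the stronger one, so the product should gain somewhat more than the reactant. The forecaster expected some positive character to build at C5 and negative character on O1 while the carbon-oxygen bond stretches. It reasoned that the furan ring could donate into this charge, so the barrier should lie below that of an ether without such a ring.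

A convention is needed at this point: energies are given in electronic energy at ωB97M-V/def2-TZVP//B3LYP-D3(BJ)/def2-SVP in the gas phase, unless something else is named, and a barrier is counted from the reactant at its lowest located minimum. For the saddle point the calculation finds a 28.7 kcal/mol barrier in electronic energy above the reactant at its lowest located minimum at ωB97M-V/def2-TZVP//B3LYP-D3(BJ)/def2-SVP in the gas phase. On the height of the climb, the blind forecast of 27.5 kcal/mol for the barrier in electronic energy above the reactant at its lowest located minimum at ωB97M-V/def2-TZVP//B3LYP-D3(BJ)/def2-SVP in the gas phase came out 1.2 kcal/mol too low, which counts as a hit. The blind forecast of -19.0 kcal/mol for the reaction energy in electronic energy between the separate, relaxed molecules of the two sides at ωB97M-V/def2-TZVP//B3LYP-D3(BJ)/def2-SVP in the gas phase came out 1.8 kcal/mol too high, which counts as a hit.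

Now the kind of energy. Zero-point energy is the vibrational energy that a molecule keeps even in its lowest vibrational state. With it included, the step has a 27.8 kcal/mol barrier in electronic energy with zero-point energy above the reactant at its lowest located minimum at ωB97M-V/def2-TZVP//B3LYP-D3(BJ)/def2-SVP in the gas phase. As for thermal terms, going from electronic energy to enthalpy at B3LYP-D3(BJ)/def2-SVP in the gas phase lowers the barrier, counted from the reactant at its lowest located minimum, by 1.4 kcal/mol. The harmonic treatment yields a 29.2 kcal/mol barrier in free energy (harmonic, 1 atm) above the reactant at its lowest located minimum at ωB97M-V/def2-TZVP//B3LYP-D3(BJ)/def2-SVP in the gas phase. Treating the low modes differently leaves a 28.7 kcal/mol barrier in free energy (low modes after Grimme, 1 atm) above the reactant at its lowest located minimum at ωB97M-V/def2-TZVP//B3LYP-D3(BJ)/def2-SVP in the gas phase. For the other standard state, going from electronic energy to free energy (low modes after Grimme, 1 M) at B3LYP-D3(BJ)/def2-SVP in the gas phase moves the barrier, counted from the reactant at its lowest located minimum, by 0.0 kcal/mol, which counts as about the same.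

Finally the starting point of the count. The path that leads away from the saddle point ends on the reactant side in a minimum of its own. The same saddle point then presents a 25.0 kcal/mol barrier in electronic energy above the minimum at the reactant end of the path at ωB97M-V/def2-TZVP//B3LYP-D3(BJ)/def2-SVP in the gas phase.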